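`O=[S:4]1(=O)[CH2:2][C:6](Br)=[C:9](C(F)(F)F)[CH2:8]1>>O=[S:4]=O.FC(F)(F)[C:9]([C:6](Br)=[CH2:2])=[CH2:8]`

`O=[S:4]1(=O)[CH2:2][C:6](OC(F)(F)F)=[C:9](C(F)(F)F)[CH2:8]1>>O=[S:4]=O.FC(F)(F)O[C:6](=[CH2:2])[C:9](C(F)(F)F)=[CH2:8]`

Read from left to right, both reactions drawn here are of one class: each is a cheletropic loss of sulfur dioxide from a 3-sulfolene to a diene.

In the bromo member and the trifluoromethoxy member alike, the reactant is a five-membered ring of one sulfur atom and four carbon atoms, with two oxygen atoms on the sulfur and one carbon-carbon double bond in the ring. S4 is bonded to the two methylene carbons C2 and C8. C2 is bonded to C6, C8 is bonded to C9, and the ring double bond joins C6 and C9. C9 carries a trifluoromethyl group in both members. Two bonds break, C2-S4 and C8-S4, and none forms. C2-C6 rises to a double bond, C9-C8 rises to a double bond, and C6-C9 drops to a single bond. The one group that differs stands on C6: a bromine atom in the bromo member, and in the trifluoromethoxy member a trifluoromethoxy group attached through its oxygen atom. C6 is an end of neither breaking bond. It is the ring carbon next to C2, which loses its bond to S4, and it is itself an end of C2-C6 and of C6-C9. The products of each reaction are sulfur dioxide, made up of S4 and its two oxygen atoms, and an open-chain diene with the carbon sequence C2, C6, C9, C8, in which C2 and C8 are the methylene ends. The diene still bears the differing group on C6 and the trifluoromethyl group on C9.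

Both media are asked on one set of geometries, optimised in the gas phase; the barriers are told in electronic energy, all of them at B3LYP-D3(BJ)/def2-SVP; at 1.0 kcal/mol or less a gap counts as too close to call; both members' barriers are counted from the reactant at its lowest located minimum. In the gas phase, the bromo member has a barrier of 21.0 kcal/mol and the trifluoromethoxy member one of 19.6 kcal/mol; between the two lies a gap of 1.4 kcal/mol, the trifluoromethoxy member being the lower. In a conductor-like polarizable continuum model of acetonitrile the barrier is 21.7 kcal/mol for the bromo member and 20.5 kcal/mol for the trifluoromethoxy member: the two lie 1.2 kcal/mol apart, and the trifluoromethoxy member has the lower barrier. The barriers move by +0.7 kcal/mol for the bromo member and by +0.9 kcal/mol for the trifluoromethoxy member between the gas phase and the conductor-like model of acetonitrile; with its sign, as the trifluoromethoxy member's barrier less the bromo member's, the gap reads -1.4 kcal/mol and then -1.2 kcal/mol: a move of 0.2 kcal/mol. With 397 pairs of 293 reactions of this class counted, the median size of a barrier's move is 0.9 kcal/mol, that of a gap's move 0.7 kcal/mol; 1.5 kcal/mol or less holds for eight of ten gaps; the order that is called in the gas phase, in 225 pairs, stands in the conductor-like model of acetonitrile in 173, is turned round in 1 and is too close to call in 51; the count holds this pair too. If a further pair of this class is in question, what the gap is in the gas phase serves as the estimate in the conductor-like model of acetonitrile, and 1.5 kcal/mol is what eight of ten keep within; a single barrier moves further, though by less than twice as much: 0.9 kcal/mol in the median against 0.7 kcal/mol; none of these numbers says how accurate the continuum model is. This pair's own move of the gap, 0.2 kcal/mol, lies within the 1.5 kcal/mol of eight in ten; the trifluoromethoxy member has the lower barrier in the gas phase and in the conductor-like model of acetonitrile alike: the order holds.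

How often such an estimate holds was counted on some computed cases of the class; for further cases it may hold less often.

On the same geometries the more reliable ωB97M-V/def2-TZVP gives gas-phase barriers of 34.6 kcal/mol for the bromo member and 33.2 kcal/mol for the trifluoromethoxy member.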